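Let us put the step on the board and read the groups off it: `C[C:5]#[N+:2][C-:7](c1c(F)c(F)c(F)c(F)c1F)[CH:3]=[CH2:1]>>C[C:5]1=[N:2][C:7](c2c(F)c(F)c(F)c(F)c2F)=[CH:3][CH2:1]1`. On the left, C5 carries a methyl group and is triply bonded to N2, which bears the formal plus charge. N2 is joined to C7, which bears the formal minus charge. C7 carries two groups: a pentafluorophenyl ring and a vinyl group, whose C3 is double-bonded to the methylene end C1. The step drawn here, read from left to right, is a 1,5-electrocyclisation of a C-vinyl nitrile ylide.

Now we compare the two sides. As drawn, one bond forms, C5-C1, and none breaks. The product on the right holds a five-membered ring. In the drawing, C3-C1 drops to a single bond, C7-C3 rises to a double bond, and C5-N2 drops to a double bond. So we have three questions for the saddle point. How close have the two ends come? How far has the new bond got? And have the neighbouring bonds begun to shift with it?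

We start with the distance. The optimised saddle point has a C5-C1 distance of 2.41 Å at the transition state, and we set that beside a C5-C1 distance of 1.51 Å at the product end of the path. By bond order is meant the Wiberg bond order in the IAO basis, by charge the IAO charge, at B3LYP-D3(BJ)/def2-SVP. At the saddle point we read a C5-C1 bond order of 0.31 at the transition state. C5-C1 stands at 25% of its change in bond order. For the neighbours, we find a C7-C3 bond order of 1.29, a C5-N2 bond order of 1.98 and a C3-C1 bond order of 1.60.

What about the two atoms being joined: does their charge shift on the approach? For the nitrile carbon, the calculation has C5 with a charge of 0.04 e at the reactant end of the path and C5 with a charge of 0.09 e at the transition state. At the methylene end, we have C1 with a charge of -0.31 e at the reactant end of the path and C1 with a charge of -0.33 e at the transition state.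

Where does all this place the saddle point on the path? The transition state is early, and the path has a single stage.

Only now do we ask about height. Barriers are counted from the reactant at its lowest located minimum; unless something else is named they are given in free energy (low modes after Grimme, 1 atm), in the gas phase, at ωB97M-V/def2-TZVP//B3LYP-D3(BJ)/def2-SVP. The climb comes out as an 8.9 kcal/mol barrier in free energy (low modes after Grimme, 1 atm) above the reactant at its lowest located minimum at ωB97M-V/def2-TZVP//B3LYP-D3(BJ)/def2-SVP in the gas phase. What does a continuum of acetonitrile do to it? Going from the gas phase to the SMD (solvation model based on density) continuum model of acetonitrile at B3LYP-D3(BJ)/def2-SVP, in electronic energy, moves the barrier, counted from the reactant at its lowest located minimum, by 0.3 kcal/mol, which counts as about the same. And where does the step end? The ring closure comes with a -48.8 kcal/mol reaction energy in free energy (low modes after Grimme, 1 atm) between the separate, relaxed molecules of the two sides at ωB97M-V/def2-TZVP//B3LYP-D3(BJ)/def2-SVP in the gas phase.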